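Notes to self on this furan and its aldehyde partner. Start with the drawing. The furan `CC(=O)N[c:1]1o[cH:6][cH:8][cH:2]1` has an acetamido group on C1, one of the two ring carbons next to the ring oxygen. The other such carbon, C6, carries a hydrogen. The aldehyde `FC(F)[CH:9]=[O:7]` has a difluoromethyl group on its carbonyl carbon C9, and O7 is the carbonyl oxygen.

The carbonyl group adds across C1 and C6, and the fork is which way round it goes. In the ortho reaction, `CC(=O)N[c:1]1o[cH:6][cH:8][cH:2]1.FC(F)[CH:9]=[O:7]>>CC(=O)N[C@:1]12O[C@H:6]([CH:8]=[CH:2]1)[O:7][C@@H:9]2C(F)F`, C1-C9 and C6-O7 form. In the meta reaction, `CC(=O)N[c:1]1o[cH:6][cH:8][cH:2]1.FC(F)[CH:9]=[O:7]>>CC(=O)N[C@@:1]12O[C@@H:6]([CH:8]=[CH:2]1)[C@@H:9](C(F)F)[O:7]2`, C6-C9 and C1-O7 form. Either way two bonds form, C2-C8 rises to a double bond and C9-O7 drops to a single bond. At the transition state the reacting atoms form a ring of six atoms. Each way round also goes by two names, endo and exo, with the difluoromethyl group as the reference. That makes four paths, with four products: endo ortho `CC(=O)N[C@:1]12[CH:2]=[CH:8][C@H:6]([O:7][C@@H:9]1C(F)F)O2`, exo ortho `CC(=O)N[C@@:1]12[CH:2]=[CH:8][C@@H:6]([O:7][C@@H:9]1C(F)F)O2`, endo meta `CC(=O)N[C@:1]12[CH:2]=[CH:8][C@H:6](O1)[C@@H:9](C(F)F)[O:7]2` and exo meta `CC(=O)N[C@:1]12[CH:2]=[CH:8][C@H:6](O1)[C@H:9](C(F)F)[O:7]2`. In the meta products C1 carries the nitrogen and two oxygens, while in the ortho products it carries the nitrogen, one oxygen and C9.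

The forecaster reasoned that the acetamido nitrogen would feed density into the ring and leave the strongest nucleophilic character on the far carbon C6. The difluoromethyl group should make C9 strongly electrophilic. The meta paths should then match nucleophile to electrophile in C6-C9, with O7 closing onto C1. The forecaster judged that both ortho paths would lie well above the meta pair because they would force C9 onto the donor-bearing C1, the wrong polarity. Within the meta pair the endo shape was expected to gain from a weak attraction between the carbon-fluorine bonds and the ring, so endo meta should edge out exo meta. Within the ortho pair the forecaster reasoned that the endo shape would press the difluoromethyl group against the acetamido group, so exo ortho should lie below endo ortho.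

The convention for energies: unless something else is named, an energy here is an electronic energy at ωB97M-V/def2-TZVP on geometries from B3LYP-D3(BJ)/def2-SVP in the gas phase and a barrier is counted from the separated molecules. The blind forecast that the barriers would rise in the order the endo meta path, the exo meta path, the exo ortho path and the endo ortho path does not hold: in rising order of the barrier in electronic energy above the separated molecules at ωB97M-V/def2-TZVP//B3LYP-D3(BJ)/def2-SVP in the gas phase: the endo meta path, 10.1 kcal/mol, and the exo meta path, 11.0 kcal/mol, about the same; the endo ortho path, 16.3 kcal/mol; the exo ortho path, 17.7 kcal/mol.

Inside the meta pair, the barrier in electronic energy above the separated molecules at ωB97M-V/def2-TZVP//B3LYP-D3(BJ)/def2-SVP in the gas phase of the exo meta path and that of the endo meta path lie 0.9 kcal/mol apart, which counts as about the same. The endo meta path and the exo meta path lie too close to name a winner. Between the two endo paths, the barrier in electronic energy above the separated molecules at ωB97M-V/def2-TZVP//B3LYP-D3(BJ)/def2-SVP in the gas phase of the endo ortho path lies 6.2 kcal/mol above that of the endo meta path. Across all four the calculation has a range of 7.6 kcal/mol between the lowest and the highest value of the barrier in electronic energy above the separated molecules at ωB97M-V/def2-TZVP//B3LYP-D3(BJ)/def2-SVP in the gas phase in the series.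

Now the transition states, one path at a time; bond orders are Wiberg bond orders in the IAO basis, at B3LYP-D3(BJ)/def2-SVP.

Take the endo ortho path. Its optimised structure has lengths of 1.86 Å for C1-C9 and 2.05 Å for C6-O7 at the transition state of the endo ortho path and a synchronicity of 0.77 at the transition state of the endo ortho path. At the transition state of the endo ortho path, C6-O7 is less advanced than C1-C9, and on average the two forming bonds stand at 51% of their change in bond order at the transition state of the endo ortho path.

The exo ortho path has the same pair of forming bonds, and it shows lengths of 1.91 Å for C1-C9 and 1.99 Å for C6-O7 at the transition state of the exo ortho path and a synchronicity of 0.82 at the transition state of the exo ortho path. On average the two forming bonds stand at 51% of their change in bond order at the transition state of the exo ortho path.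

On to the meta paths, with C6-C9 and C1-O7 as the forming bonds. The endo meta path shows lengths of 1.78 Å for C6-C9 and 2.13 Å for C1-O7 at the transition state of the endo meta path and a synchronicity of 0.61 at the transition state of the endo meta path. C6-C9 is further along than C1-O7 at the transition state of the endo meta path, and on average the two forming bonds stand at 50% of their change in bond order at the transition state of the endo meta path.

The exo meta path shows lengths of 1.81 Å for C6-C9 and 2.16 Å for C1-O7 at the transition state of the exo meta path and a synchronicity of 0.60 at the transition state of the exo meta path. At the transition state of the exo meta path, C1-O7 is less advanced than C6-C9, and on average the two forming bonds stand at 47% of their change in bond order at the transition state of the exo meta path. The transition state is central in all four paths.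

Back to the energies for a moment, at the level of the geometries. The meta pair has an 8.2 kcal/mol barrier in electronic energy above the separated molecules at B3LYP-D3(BJ)/def2-SVP in the gas phase on the endo meta path and an 8.7 kcal/mol barrier in electronic energy above the separated molecules at B3LYP-D3(BJ)/def2-SVP in the gas phase on the exo meta path. The ortho pair has a 14.5 kcal/mol barrier in electronic energy above the separated molecules at B3LYP-D3(BJ)/def2-SVP in the gas phase on the endo ortho path and a 14.7 kcal/mol barrier in electronic energy above the separated molecules at B3LYP-D3(BJ)/def2-SVP in the gas phase on the exo ortho path.

What about the far end of each path, the four products drawn at the start? In rising order of the reaction energy in electronic energy between the separate, relaxed molecules of the two sides at ωB97M-V/def2-TZVP//B3LYP-D3(BJ)/def2-SVP in the gas phase: the exo meta path, -8.9 kcal/mol, and the endo meta path, -8.1 kcal/mol, about the same; the exo ortho path, -5.6 kcal/mol, and the endo ortho path, -5.3 kcal/mol, about the same.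

Does the reaction energy go along with the barrier here?

Among the four paths, in every pair that differs in both, the lower barrier in electronic energy above the separated molecules at ωB97M-V/def2-TZVP//B3LYP-D3(BJ)/def2-SVP in the gas phase goes with the lower reaction energy between the separate, relaxed molecules of the two sides; in one further pair the barrier differs though the reaction energy does not.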